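In `c1coc([C:6](/[CH:8]=[CH:5]/CCC[CH:9]=[CH2:3])=[CH2:4])n1>>c1coc([C:6]2=[CH:8][C@H:5]3CCC[C@H:9]3[CH2:3][CH2:4]2)n1` the bonds to be made are C5-C9 and C4-C3.

As drawn, from left to right, this step is an intramolecular Diels-Alder reaction.

The reactant is one open-chain molecule carrying an oxazole ring. That ring is joined to C6 through its carbon between oxygen and nitrogen. C6 has a double bond to the methylene end C4 and a single bond to C8, and C8, which bears one hydrogen, has a double bond to C5. The four atoms C4, C6, C8 and C5 are therefore a conjugated diene, with C4 and C5 as its ends and the oxazole on the inner atom C6. C4 bears two hydrogens. C5 bears one hydrogen and a chain of three methylene groups. The chain ends at C9, which bears one hydrogen and has a double bond to the methylene end C3. C9 and C3 are thus a terminal alkene, tied through the chain to the diene end C5.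

The new bond C5-C9 joins the chain's two attachment points, and the new bond C4-C3 joins the two methylene ends. C5-C8 drops to a single bond. C6-C4 drops to a single bond. C9-C3 drops to a single bond. C8-C6 rises to a double bond. No hydrogen changes its atom, and the bonds of the oxazole ring and of the chain are absent from the list of changes.

The product has a new six-membered ring of C4, C6, C8, C5, C9 and C3, fused along C5-C9 to a new five-membered ring that holds the three chain methylene groups. C5 and C9 are stereocentres, each bearing one hydrogen, C3 and C4 are methylene groups, and C6 keeps the oxazole.

Both barriers count from the reactant at its lowest located minimum, at B3LYP-D3(BJ)/def2-SVP, with geometries and harmonic frequencies of that level, as an ideal gas at 298.15 K and 1 atm; in this class one molecule passes through the saddle point.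

A Gibbs free energy of activation adds to the electronic barrier the changes in zero-point energy, thermal enthalpy and, times minus the temperature, entropy.

18.3 kcal/mol in electronic energy, 22.0 kcal/mol in free energy: a correction of +3.7 kcal/mol.

By itself the entropy term is +4.4 kcal/mol: on one molecule's way to the saddle point, translation and nearly all rotation stay as they were.

In the 338 reactions counted for this class the median correction is +4.1 kcal/mol, four in five from +2.8 kcal/mol to +5.1 kcal/mol; here it lies inside that range.

What to try on a further reaction of the class: add 4.1 kcal/mol, allow a margin of 1.3 kcal/mol; at least four cases in five stayed inside that.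

18.3 kcal/mol plus 4.1 kcal/mol makes 22.4 kcal/mol; computed: 22.0 kcal/mol; the gap, 0.4 kcal/mol, lies inside the margin.

How often such an estimate holds was counted on some computed cases of the class; for further cases it may hold less often.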